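`Fc1cc(F)cc(/[N:5]=[CH:7]/[CH:4]=[N+:1]=[N-:8])c1`

Which atoms of this molecule join in the step, and what stands on each side of it? A difluorophenyl group, its two fluorine atoms meta to the ring carbon attached to nitrogen, sits on N5, the imine nitrogen, and one hydrogen sits on each of C7 and C4. The step is `Fc1cc(F)cc(/[N:5]=[CH:7]/[CH:4]=[N+:1]=[N-:8])c1>>Fc1cc(F)cc(-[n:5]2[n:8][n:1][cH:4][cH:7]2)c1`. The step drawn here, read from left to right, is a ring closure of an alpha-diazoimine to a 1,2,3-triazole. The left side is one open-chain molecule. N5 is double-bonded to C7, a single bond joins C7 to C4, C4 is double-bonded to N1, and N1 is double-bonded to the terminal nitrogen N8. N1 bears the formal positive charge and N8 the formal negative charge. The right side is a five-membered ring of three adjacent nitrogen atoms and two carbon atoms, with no formal charge on any atom. One bond is new on the product side: N5-N8 forms and closes the ring, with N5 as the ring atom that bears the difluorophenyl group. No drawn link between two atoms is gone. In the drawn product, N5-C7 and C4-N1 each drop to a single bond and C7-C4 gains double-bond character. A reaction energy is the difference between the reactant and the product, each at its lowest located minimum; both levels are run on one set of geometries, from B3LYP-D3(BJ)/def2-SVP; electronic energies in the gas phase are used throughout. This step's reaction energy reads -16.8 kcal/mol at B3LYP-D3(BJ)/def2-SVP and -21.2 kcal/mol at ωB97M-V/def2-TZVP; that is a shift of -4.4 kcal/mol. For this class (92 counted steps), the median shift is -4.5 kcal/mol and eight of ten fall between -5.7 kcal/mol and -3.9 kcal/mol; this step, one of those counted, lies inside that span. Given a further step of the class, take 4.5 kcal/mol off its reaction energy at B3LYP-D3(BJ)/def2-SVP to estimate the one at ωB97M-V/def2-TZVP, give or take 1.2 kcal/mol (how far the span above reaches from its median); what the margin covers is the shift's spread among the counted steps, not the error of either level. For this step the rule yields -16.8 kcal/mol less 4.5 kcal/mol, that is -21.3 kcal/mol; the calculation at ωB97M-V/def2-TZVP has -21.2 kcal/mol; 0.1 kcal/mol apart, inside the margin.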